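`CC(C)(C)[N+:8]([B-:9](Cl)(Cl)[CH2:1][CH:3]=[CH2:2])=[CH2:5]>>CC(C)(C)[N:8]([B:9](Cl)Cl)[CH2:5][CH2:2][CH:3]=[CH2:1]`

`Cl[B-:9](Cl)([CH2:1][CH:3]=[CH2:2])[N+:8](C1CCC1)=[CH2:5]>>Cl[B:9](Cl)[N:8](C1CCC1)[CH2:5][CH2:2][CH:3]=[CH2:1]`

The pair shown is made of two reactions of a single class: each time, from left to right as drawn, a transfer of the allyl group from boron to the imine carbon within the adduct of an allylborane with an imine, over a ring of six, giving an aminoborane.

Both reactions carry the same labels on the same reacting atoms, and each has a single molecule on either side. On each left-hand side, B9 bears a negative formal charge and two chlorines, and N8 bears a positive formal charge; these two atoms are bonded to each other. C1, a methylene carbon of the allyl group, is bonded to B9, and that group ends in the double bond between C3 and C2. N8 also holds a double bond to the methylene carbon C5. On each right-hand side, no formal charges remain: N8 is bonded to B9 and to a chain of four carbons in the sequence C5, C2, C3, C1. The new bond is C2-C5, and C1-B9 is gone. C3-C1 rises to a double bond, C2-C3 drops to a single bond, and N8-C5 drops to a single bond. The one group changed is the third substituent on N8: a tert-butyl group in the tert-butyl member, a cyclobutyl group in the cyclobutyl member. On both sides of each reaction this group sits on N8, an atom whose bond to C5 changes.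

Neither kind of energy has structures of its own: structures and harmonic frequencies are those of B3LYP-D3(BJ)/def2-SVP; what is compared throughout is the reaction energy at B3LYP-D3(BJ)/def2-SVP in the gas phase; a reaction energy is, for both members, the difference between the reactant and the product, each at its lowest located minimum, left-hand side subtracted from right-hand side; lower means more negative or less positive, and a lower member is named only where the two differ by more than 1.0 kcal/mol; each free energy is that of ideal gases at 1 atm and 298.15 K. The reaction energies in electronic energy are -17.8 kcal/mol (the tert-butyl member) and -19.3 kcal/mol (the cyclobutyl member); the difference comes to 1.5 kcal/mol, and the lower value belongs to the cyclobutyl member. For the reaction energy in free energy the calculation returns -17.0 kcal/mol for the tert-butyl member and -18.6 kcal/mol for the cyclobutyl member: the cyclobutyl member is lower in reaction energy by 1.6 kcal/mol. Run the cyclobutyl member's reaction forwards and the tert-butyl member's backwards, on paper: the energy of that exchange is the cyclobutyl member's reaction energy less the tert-butyl member's. As the kind of energy changes, the tert-butyl member's reaction energy shifts by +0.8 kcal/mol, the cyclobutyl member's by +0.7 kcal/mol; the difference reads -1.5 kcal/mol in electronic energy and -1.6 kcal/mol in free energy and so changes by 0.1 kcal/mol. For this class the count runs over 182 pairs, which draw on 134 reactions: a reaction energy shifts by 1.7 kcal/mol in the median, a difference by 0.5 kcal/mol (sizes only); eight in ten differences change by 0.9 kcal/mol at most; ranking is possible in electronic energy for 102 pairs: in free energy the ranking comes out the same in 87, opposite in none, too close to call in 15; this pair was itself counted for the class. If a pair is a new one of this class, take the difference as it stands in electronic energy and use that value in free energy: eight pairs out of ten stay within 0.9 kcal/mol; the lower member stays the lower in 87 of 102 pairs that can be ranked; one reaction energy alone shifts by 1.7 kcal/mol in the median, at least double the 0.5 kcal/mol of a difference; the 0.9 kcal/mol reflects how the differences scatter, not how accurate the harmonic treatment is. Held against that rule, this pair's difference changes by 0.1 kcal/mol, within the rule's 0.9 kcal/mol; the cyclobutyl member stays the lower member, in electronic energy and in free energy.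

How often such an estimate holds was counted on some computed cases of the class; for further cases it may hold less often.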